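Start with the drawing, and with the groups on and beside the reacting atoms: `C[Si](C)(C)[C:6]1=[CH:7][C:9](=[O:8])[C:5](=[O:4])[O:1]1>>C[Si](C)(C)[C:6]([CH:7]=[C:9]=[O:8])=[O:1].[C-:5]#[O+:4]`. The step drawn here, read from left to right, is a loss of carbon monoxide from a furan-2,3-dione to an alpha-oxoketene.

What do you see in the reactant, `C[Si](C)(C)[C:6]1=[CH:7][C:9](=[O:8])[C:5](=[O:4])[O:1]1`? A five-membered ring of four carbons and one oxygen. Which atoms carry what? C5 holds the carbonyl oxygen O4 and has two ring neighbours, O1 and C9. C9 holds a carbonyl oxygen of its own, O8, and its other ring neighbour is C7, a carbon with one hydrogen. O1 links C5 to C6, and C6 bears the trimethylsilyl group.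

What stands on the other side? Two molecules. One is `[C-:5]#[O+:4]`, made of C5 and O4 alone. The other is the open chain `C[Si](C)(C)[C:6](=[O:1])[CH:7]=[C:9]=[O:8]`, with a ketone carbon, C6, joined through C7 to the ketene carbon C9.

Which bonds are gone? O1-C5 breaks, and C5-C9 breaks. Are any bonds new? No two atoms that stand apart in the reactant end up bonded. What changes among the remaining bonds? O1-C6 rises to a double bond, C9-C7 rises to a double bond, C7-C6 drops to a single bond, and C5-O4 rises to a triple bond.

The geometries come from B3LYP-D3(BJ)/def2-SVP and stay the same at both levels; each reaction energy is taken between the separate, relaxed molecules of the two sides; the comparison is of electronic energies in the gas phase. From B3LYP-D3(BJ)/def2-SVP to ωB97M-V/def2-TZVP this step's reaction energy goes from 24.3 kcal/mol to 18.0 kcal/mol: the reaction energy shifts by -6.3 kcal/mol. Within the class, over 350 counted steps, the same change of level shifts the reaction energy by -8.0 kcal/mol in the median, by -8.7 kcal/mol to -6.3 kcal/mol in eight of ten; this step is among those counted and lies at the upper end of that span. On a further step of the class, the estimate of the reaction energy at ωB97M-V/def2-TZVP is the value at B3LYP-D3(BJ)/def2-SVP less 8.0 kcal/mol, usually to within 1.7 kcal/mol, that span's farthest reach from its median; it is the shift's spread that the margin measures: how near either level comes to the true value is another matter. On this step: 24.3 kcal/mol less 8.0 kcal/mol gives 16.3 kcal/mol; at ωB97M-V/def2-TZVP the calculation gives 18.0 kcal/mol; the two values lie 1.7 kcal/mol apart, inside the margin.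

How often such an estimate holds was counted on some computed cases of the class; for further cases it may hold less often.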